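`COc1ccc([C:3]#[N+:4][C-:9](C)[CH:1]=[CH2:2])cc1`

Let me read the drawing. C3 carries an aryl ring with a methoxy group para to it. C3 is triple-bonded to N4, and N4 bears the positive charge. Next to N4 sits C9, with the negative charge, a methyl group and a vinyl group made of C1 and C2. C2 is a bare methylene end. Here is the step: `COc1ccc([C:3]#[N+:4][C-:9](C)[CH:1]=[CH2:2])cc1>>COc1ccc([C:3]2=[N:4][C:9](C)=[CH:1][CH2:2]2)cc1`. As drawn, from left to right, this step is a 1,5-electrocyclisation of a C-vinyl nitrile ylide.

C3-C2 forms. C9-C1 rises to a double bond. C1-C2 drops to a single bond. C3-N4 drops to a double bond. The product holds a five-membered ring.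

I now have the step and two open questions. How high is the barrier to this closure? How far does the number differ from one level to the next?

I work on one set of structures. The saddle point and the minima on both sides were optimised at B3LYP-D3(BJ)/def2-SVP, and every other level I use is a single point on them. The level is B3LYP-D3(BJ)/def2-SVP in the gas phase, the energies are given in electronic energy and a barrier is counted from the reactant at its lowest located minimum, unless something else is named.

I begin with the level of the optimisation. The calculation finds an 11.5 kcal/mol barrier in electronic energy above the reactant at its lowest located minimum at B3LYP-D3(BJ)/def2-SVP in the gas phase. Now the single points, one at a time, on unchanged structures. The first carries an 11.6 kcal/mol barrier in electronic energy above the reactant at its lowest located minimum at B3LYP/6-31G(d)//B3LYP-D3(BJ)/def2-SVP in the gas phase. The second comes to a 12.9 kcal/mol barrier in electronic energy above the reactant at its lowest located minimum at B3LYP/def2-SVP//B3LYP-D3(BJ)/def2-SVP in the gas phase. The third has a 10.1 kcal/mol barrier in electronic energy above the reactant at its lowest located minimum at B3LYP-D3(BJ)/6-31G(d)//B3LYP-D3(BJ)/def2-SVP in the gas phase. The fourth shows a 10.8 kcal/mol barrier in electronic energy above the reactant at its lowest located minimum at B3LYP-D3(BJ)/def2-TZVP//B3LYP-D3(BJ)/def2-SVP in the gas phase. The fifth delivers a 10.2 kcal/mol barrier in electronic energy above the reactant at its lowest located minimum at ωB97X-D/6-311+G(d,p)//B3LYP-D3(BJ)/def2-SVP in the gas phase.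

Now the other end of the path. Where does the product stand against the reactant? I take the levels in the same order. The ring closure starts with a reaction energy of -43.3 kcal/mol in electronic energy between the reactant and the product, each at its lowest located minimum at B3LYP-D3(BJ)/def2-SVP in the gas phase. The first single point carries a reaction energy of -44.1 kcal/mol in electronic energy between the reactant and the product, each at its lowest located minimum at B3LYP/6-31G(d)//B3LYP-D3(BJ)/def2-SVP in the gas phase. The second comes to a reaction energy of -41.9 kcal/mol in electronic energy between the reactant and the product, each at its lowest located minimum at B3LYP/def2-SVP//B3LYP-D3(BJ)/def2-SVP in the gas phase. The third has a reaction energy of -45.5 kcal/mol in electronic energy between the reactant and the product, each at its lowest located minimum at B3LYP-D3(BJ)/6-31G(d)//B3LYP-D3(BJ)/def2-SVP in the gas phase. The fourth shows a reaction energy of -41.9 kcal/mol in electronic energy between the reactant and the product, each at its lowest located minimum at B3LYP-D3(BJ)/def2-TZVP//B3LYP-D3(BJ)/def2-SVP in the gas phase. The fifth delivers a reaction energy of -50.4 kcal/mol in electronic energy between the reactant and the product, each at its lowest located minimum at ωB97X-D/6-311+G(d,p)//B3LYP-D3(BJ)/def2-SVP in the gas phase.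

Back to the barrier. What separates each single point from the level of the optimisation? I go through them once more, in the same order, and I note each shift before I move on. I start with the first. Set against B3LYP-D3(BJ)/def2-SVP, B3LYP/6-31G(d)//B3LYP-D3(BJ)/def2-SVP moves the barrier, counted from the reactant at its lowest located minimum, by 0.1 kcal/mol: the two values count as about the same; both barriers are in electronic energy in the gas phase. On to the second. Set against B3LYP-D3(BJ)/def2-SVP, B3LYP/def2-SVP//B3LYP-D3(BJ)/def2-SVP raises the barrier, counted from the reactant at its lowest located minimum, by 1.4 kcal/mol; both barriers are in electronic energy in the gas phase. Now the third. Set against B3LYP-D3(BJ)/def2-SVP, B3LYP-D3(BJ)/6-31G(d)//B3LYP-D3(BJ)/def2-SVP lowers the barrier, counted from the reactant at its lowest located minimum, by 1.4 kcal/mol; both barriers are in electronic energy in the gas phase. Then the fourth. Set against B3LYP-D3(BJ)/def2-SVP, B3LYP-D3(BJ)/def2-TZVP//B3LYP-D3(BJ)/def2-SVP moves the barrier, counted from the reactant at its lowest located minimum, by 0.7 kcal/mol: the two values count as about the same; both barriers are in electronic energy in the gas phase. That leaves the fifth. Set against B3LYP-D3(BJ)/def2-SVP, ωB97X-D/6-311+G(d,p)//B3LYP-D3(BJ)/def2-SVP lowers the barrier, counted from the reactant at its lowest located minimum, by 1.3 kcal/mol; both barriers are in electronic energy in the gas phase.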